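`Fc1cccc(/[CH:3]=[CH:9]/[CH2:4][O:5][C:8]#[N:1])c1`

I start with the bonds. N1-C3 forms. O5-C4 breaks. That is one new bond and one broken bond, and the rest is a reshuffling of what lies between them.

The reactant is `Fc1cccc(/[CH:3]=[CH:9]/[CH2:4][O:5][C:8]#[N:1])c1`. I walk along the chain. N1 is triply bonded to C8. C8 hangs on O5. O5 sits on the methylene carbon C4. C4 is joined to C9, and C9 is doubly bonded to C3, the carbon that carries the fluorophenyl ring. The chain has N1 at one end and C3 at the other. I count the atoms from end to end: N1, C8, O5, C4, C9, C3. Six.

Now the product, `Fc1cccc([C@@H:3]([N:1]=[C:8]=[O:5])[CH:9]=[CH2:4])c1`. N1 is attached to C3. O5 has let go of C4 and is terminal. I go through the remaining bonds one by one. C8-O5 rises to a double bond. N1-C8 drops to a double bond. C4-C9 rises to a double bond. C9-C3 drops to a single bond. The cyanate has turned into an isocyanate, and the alkene has moved to the end of the chain. C3 is now a stereocentre bearing nitrogen, the aryl ring and the vinyl group.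

At the saddle point the reacting atoms form a ring of six atoms, the very six I counted. The saddle point and the minima on both sides were optimised at B3LYP-D3(BJ)/def2-SVP. Every other level is a single point on those geometries.

What is open? How high is the barrier at the geometry's own level? What does each of the other levels do to that number? I need a convention before any energy: energies are given in electronic energy at B3LYP-D3(BJ)/def2-SVP in the gas phase, unless something else is named, and a barrier is counted from the reactant at its lowest located minimum.

I take the shifts level by level. I begin with the other level that shares the basis set and the dispersion term in its name: going from B3LYP-D3(BJ)/def2-SVP to PBE0-D3(BJ)/def2-SVP//B3LYP-D3(BJ)/def2-SVP, in electronic energy in the gas phase, raises the barrier, counted from the reactant at its lowest located minimum, by 3.8 kcal/mol. Next, still with that basis set, going from B3LYP-D3(BJ)/def2-SVP to ωB97X-D/def2-SVP//B3LYP-D3(BJ)/def2-SVP, in electronic energy in the gas phase, raises the barrier, counted from the reactant at its lowest located minimum, by 7.2 kcal/mol. Then the pair of levels that share a functional name. For the one with the plain basis set, going from B3LYP-D3(BJ)/def2-SVP to M06-2X/6-31G(d)//B3LYP-D3(BJ)/def2-SVP, in electronic energy in the gas phase, raises the barrier, counted from the reactant at its lowest located minimum, by 9.3 kcal/mol. For the one with the extended basis set, going from B3LYP-D3(BJ)/def2-SVP to M06-2X/6-311+G(d,p)//B3LYP-D3(BJ)/def2-SVP, in electronic energy in the gas phase, raises the barrier, counted from the reactant at its lowest located minimum, by 7.4 kcal/mol.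

Now the barriers themselves. At the geometry's own level the calculation gives a 13.4 kcal/mol barrier in electronic energy above the reactant at its lowest located minimum at B3LYP-D3(BJ)/def2-SVP in the gas phase. The single point that comes next in my order yields a 17.2 kcal/mol barrier in electronic energy above the reactant at its lowest located minimum at PBE0-D3(BJ)/def2-SVP//B3LYP-D3(BJ)/def2-SVP in the gas phase. After it I write down a 20.6 kcal/mol barrier in electronic energy above the reactant at its lowest located minimum at ωB97X-D/def2-SVP//B3LYP-D3(BJ)/def2-SVP in the gas phase. Then I have a 22.7 kcal/mol barrier in electronic energy above the reactant at its lowest located minimum at M06-2X/6-31G(d)//B3LYP-D3(BJ)/def2-SVP in the gas phase. The list closes with a 20.8 kcal/mol barrier in electronic energy above the reactant at its lowest located minimum at M06-2X/6-311+G(d,p)//B3LYP-D3(BJ)/def2-SVP in the gas phase.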